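Start with the groups on and next to the reacting atoms in `CC(C)[C:3](=[CH2:7])[CH2:2][Se@@:1](C)=[O:6]>>CC(C)[C:3]([CH2:7][O:6][Se:1]C)=[CH2:2]`. What does the selenium atom Se1 carry as drawn? It carries three things: a methyl group, the oxygen O6 on a double bond, and the methylene carbon C2. The drawing also marks Se1 as a stereocentre. And what stands on C2? It has two hydrogens, Se1 and its neighbour C3. C3 is the branching carbon of the chain: it bears an isopropyl group, holds C2 by a single bond and holds the terminal methylene carbon C7 by a double bond. C7 bears two hydrogens and is joined to C3 alone.

As drawn, from left to right, this step is a [2,3]-sigmatropic rearrangement of an allylic sulfoxide or selenoxide (the Mislow-Evans type).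

Which bonds change between the two sides? Take the oxygen end of the selenium unit. C7-O6 forms, a new carbon-oxygen bond, and Se1-O6 drops to a single bond. Now take the selenium's link to the chain: C2-Se1 breaks. Along the three carbons, C3-C2 rises to a double bond and C7-C3 drops to a single bond. Which atoms take part at the saddle point? Se1, C2, C3, C7 and O6 are the reacting atoms there, and they form a ring of five atoms.

What is new in the product? C7 now bears O6, and O6 links C7 to Se1, which keeps its methyl group. C2 is now the terminal methylene carbon on C3, and the isopropyl group stays on C3.

The geometries come from B3LYP-D3(BJ)/def2-SVP; the barriers, electronic energies in the gas phase, count from the reactant at its lowest located minimum. This step's barrier is 10.8 kcal/mol at B3LYP/def2-SVP and 9.3 kcal/mol at B3LYP-D3(BJ)/def2-SVP: it moves by -1.5 kcal/mol. Of its class 99 steps are computed alike: for them that move has a median of -0.8 kcal/mol, and eight of ten lie between -1.5 kcal/mol and +0.1 kcal/mol: this step lies at the lower edge of that span. For a next step of this class computed alike: add the class's median to the barrier at B3LYP/def2-SVP and allow for 0.9 kcal/mol: in eight of ten or more of these steps the sum lay that near the barrier at B3LYP-D3(BJ)/def2-SVP. For this step too the sum came within the allowance: 10.0 kcal/mol, 0.7 kcal/mol from its barrier at B3LYP-D3(BJ)/def2-SVP; without the median added the miss is 1.5 kcal/mol; this step is one of the 99 steps counted.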